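`FC(F)(F)[C:6](=[CH2:5])[CH-:7][N+:1]#[C:3]c1cccnc1`

A trifluoromethyl group stands on C6, and C6 also carries a methylene end, C5, through a double bond. Next to C6 lies C7, which bears one hydrogen and the formal negative charge. C7 is joined to N1, which bears the formal positive charge, and N1 is tied by a triple bond to C3. C3 carries a pyridine ring. The five atoms C5, C6, C7, N1 and C3 thus make an open chain, with C3 and C5 at its two ends and unbonded.

The reaction as drawn is `FC(F)(F)[C:6](=[CH2:5])[CH-:7][N+:1]#[C:3]c1cccnc1>>FC(F)(F)[C:6]1=[CH:7][N:1]=[C:3](c2cccnc2)[CH2:5]1`.

The product `FC(F)(F)[C:6]1=[CH:7][N:1]=[C:3](c2cccnc2)[CH2:5]1` holds a five-membered ring. C3-C5 is the new bond that closes it; this is the one bond that forms, and none breaks. In the same drawing, C7-C6 rises to a double bond and C6-C5 drops to a single bond. C3-N1 is drawn triple on the left of the arrow and double on the right, and C7-N1 is drawn single on both sides. The two formal charges are gone on the right. The trifluoromethyl group stays on C6, and the pyridine ring stays on C3, which is now a ring carbon bonded to N1 and C5.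

The step drawn here, read from left to right, is a 1,5-electrocyclisation of a C-vinyl nitrile ylide.

From here on the path itself is the subject. For its numbers, unless something else is named, an energy here is an electronic energy at B3LYP-D3(BJ)/def2-SVP in the gas phase and a barrier is counted from the minimum at the reactant end of the path. For its bonds, by bond order is meant the Wiberg bond order in the IAO basis, by charge the IAO charge. The two atoms to watch are C3 and C5.

How far apart do C3 and C5 stand on the climb, and how high is the energy there? In the calculation, once 25% of the stretch of the path in which the bonds change lies behind, the electronic energy at B3LYP-D3(BJ)/def2-SVP in the gas phase has come to 11.6 kcal/mol above the minimum at the reactant end of the path; C3-C5 measures 2.53 Å (bond order 0.26).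

How high is the barrier itself? The path has an 11.8 kcal/mol barrier above the minimum at the reactant end of the path, in electronic energy at B3LYP-D3(BJ)/def2-SVP in the gas phase. Right beside it stands a 9.9 kcal/mol barrier above the minimum at the reactant end of the path, in electronic energy at ωB97M-V/def2-TZVP//B3LYP-D3(BJ)/def2-SVP in the gas phase.

Where does the transition state lie? 31% of the stretch of the path in which the bonds change lies before the transition state.

How far has C3-C5 changed in bond order at the transition state? At the transition state the forming bond stands at 25% of its change in bond order; under 40% counts as early and over 60% as late, so it is early; the per cent of the stretch measures something else, the place on the way.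

What length and bond order does C3-C5 have on the far side of the transition state? Further on, once 95% of the stretch of the path in which the bonds change lies behind, the electronic energy at B3LYP-D3(BJ)/def2-SVP in the gas phase has come to 25.4 kcal/mol below the minimum at the reactant end of the path; C3-C5 measures 1.69 Å (bond order 0.94).

The path goes on beyond the point at 95% of that stretch: the energy there is still 19.2 kcal/mol above the minimum at the product end of the path. The step has a reaction energy that comes to -44.6 kcal/mol between the minima at the two ends of the path, in electronic energy at B3LYP-D3(BJ)/def2-SVP in the gas phase. With the geometries unchanged, a better level, ωB97M-V/def2-TZVP, gives this step a reaction energy of -52.2 kcal/mol.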